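The step `FC(F)(F)[C:3]([CH:4]=[CH2:2])=[CH2:1].C/[N:8]=[CH:9]/C1OCCO1>>C[N:8]1[CH2:1][C:3](C(F)(F)F)=[CH:4][CH2:2][C@H:9]1C1OCCO1` has to make two new bonds, C2-C9 and C1-N8. C2 and C1 are the two methylene ends of the diene, and C3 between them carries the trifluoromethyl group. N8 carries a methyl group, and C9 carries a five-membered ring with two oxygen atoms. The two new bonds close a six-membered ring of N8, C1, C3, C4, C2 and C9 in the drawn product. In the same step C9-N8 drops to a single bond, C3-C1 drops to a single bond, C2-C4 drops to a single bond, and C4-C3 rises to a double bond. As drawn, from left to right, this step is a hetero-Diels-Alder reaction of a diene with a heterodienophile. At the saddle point the reacting atoms form a ring of six atoms, and the shape is exo.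

The saddle point and the minima on both sides were optimised at B3LYP-D3(BJ)/def2-SVP, and every other level here is a single point on those geometries. How high is the barrier of this one saddle point at each level? What does an exchanged basis set do to it, and what does an exchanged functional do? The level is B3LYP-D3(BJ)/def2-SVP in the gas phase, the energies are given in electronic energy and a barrier is counted from the separated molecules, unless something else is named.

With the functional kept and the basis set exchanged, going from B3LYP-D3(BJ)/def2-SVP to B3LYP-D3(BJ)/6-31G(d)//B3LYP-D3(BJ)/def2-SVP, in electronic energy in the gas phase, moves the barrier, counted from the separated molecules, by 0.8 kcal/mol: the two values count as about the same. A second functional comes in on the same basis set as the geometry's own level, and going from B3LYP-D3(BJ)/def2-SVP to PBE0-D3(BJ)/def2-SVP//B3LYP-D3(BJ)/def2-SVP, in electronic energy in the gas phase, lowers the barrier, counted from the separated molecules, by 1.8 kcal/mol. With that second functional on a new basis set, going from B3LYP-D3(BJ)/def2-SVP to PBE0-D3(BJ)/def2-TZVP//B3LYP-D3(BJ)/def2-SVP, in electronic energy in the gas phase, raises the barrier, counted from the separated molecules, by 4.1 kcal/mol. A third functional on the original basis set is the next case, and going from B3LYP-D3(BJ)/def2-SVP to ωB97X-D/def2-SVP//B3LYP-D3(BJ)/def2-SVP, in electronic energy in the gas phase, raises the barrier, counted from the separated molecules, by 3.4 kcal/mol. For the remaining level, with functional and basis set both exchanged, going from B3LYP-D3(BJ)/def2-SVP to M06-2X/def2-TZVP//B3LYP-D3(BJ)/def2-SVP, in electronic energy in the gas phase, raises the barrier, counted from the separated molecules, by 7.7 kcal/mol.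

The barriers themselves start from the geometry's own level, where the step has an 8.5 kcal/mol barrier at B3LYP-D3(BJ)/def2-SVP in the gas phase, in electronic energy, above the separated molecules. In the same order of levels, the calculation gives a 9.3 kcal/mol barrier at B3LYP-D3(BJ)/6-31G(d)//B3LYP-D3(BJ)/def2-SVP in the gas phase, in electronic energy, above the separated molecules. Next stands a 6.7 kcal/mol barrier at PBE0-D3(BJ)/def2-SVP//B3LYP-D3(BJ)/def2-SVP in the gas phase, in electronic energy, above the separated molecules. The second basis set of that functional brings a 12.6 kcal/mol barrier at PBE0-D3(BJ)/def2-TZVP//B3LYP-D3(BJ)/def2-SVP in the gas phase, in electronic energy, above the separated molecules. The third functional has an 11.9 kcal/mol barrier at ωB97X-D/def2-SVP//B3LYP-D3(BJ)/def2-SVP in the gas phase, in electronic energy, above the separated molecules. The sequence closes with a 16.2 kcal/mol barrier at M06-2X/def2-TZVP//B3LYP-D3(BJ)/def2-SVP in the gas phase, in electronic energy, above the separated molecules.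

Now the reaction energies, for the conversion into `CN1CC(C(F)(F)F)=CC[C@H]1C1OCCO1`. The geometry's own level assigns this step a reaction energy of -40.8 kcal/mol at B3LYP-D3(BJ)/def2-SVP in the gas phase, in electronic energy, between the separate, relaxed molecules of the two sides. The exchanged basis set yields a reaction energy of -38.6 kcal/mol at B3LYP-D3(BJ)/6-31G(d)//B3LYP-D3(BJ)/def2-SVP in the gas phase, in electronic energy, between the separate, relaxed molecules of the two sides. The second functional brings a reaction energy of -50.7 kcal/mol at PBE0-D3(BJ)/def2-SVP//B3LYP-D3(BJ)/def2-SVP in the gas phase, in electronic energy, between the separate, relaxed molecules of the two sides. On its other basis set there is a reaction energy of -42.0 kcal/mol at PBE0-D3(BJ)/def2-TZVP//B3LYP-D3(BJ)/def2-SVP in the gas phase, in electronic energy, between the separate, relaxed molecules of the two sides. The third functional gives a reaction energy of -48.4 kcal/mol at ωB97X-D/def2-SVP//B3LYP-D3(BJ)/def2-SVP in the gas phase, in electronic energy, between the separate, relaxed molecules of the two sides. The remaining level ends the series with a reaction energy of -38.1 kcal/mol at M06-2X/def2-TZVP//B3LYP-D3(BJ)/def2-SVP in the gas phase, in electronic energy, between the separate, relaxed molecules of the two sides.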